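`COC(OC)/[C:3](C)=[S+:2]/[O-:7].C[C:1]#[C:8]Br`

Two bonds have to be made in this case, C3-C1 and O7-C8, and the drawing of the step sets them out: `COC(OC)/[C:3](C)=[S+:2]/[O-:7].C[C:1]#[C:8]Br>>COC(OC)[C@:3]1(C)[S:2][O:7][C:8](Br)=[C:1]1C`. Each atom keeps its old neighbours in the drawing, and no bond is marked as broken outright. The change in the old framework falls on two drawn multiple bonds: C3-S2 drops to a single bond, and C1-C8 is drawn triple on the left and double on the right. The step drawn here, read from left to right, is a 1,3-dipolar cycloaddition of a sulfine (a thiocarbonyl oxide) to an alkyne.

In the sulfine `COC(OC)/[C:3](C)=[S+:2]/[O-:7]`, C3 carries a methyl group and a carbon bearing two methoxy groups, and it is doubly bonded to S2. S2 holds a formal positive charge, and O7, attached to S2, a formal negative one. In the alkyne `C[C:1]#[C:8]Br`, C1 bears a methyl group and C8 a bromine atom. The labels pair the ends: C3 meets the methyl-bearing C1, and O7 meets the bromine-bearing C8. The atoms C3, S2 and O7 thus span the sulfine, and C1 and C8 the alkyne. The product `COC(OC)[C@:3]1(C)[S:2][O:7][C:8](Br)=[C:1]1C` is a five-membered ring, running through C3, S2, O7, C8, C1 and back to C3. Its bromine stays on C8, its ring double bond lies between C8 and C1, and C3 now holds four different groups: the methyl group, the carbon with the two methoxy groups, S2 and C1. The formal charges are gone from the drawing.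

Throughout, the level is B3LYP-D3(BJ)/def2-SVP in the gas phase and the energies are given in electronic energy, unless something else is named; a barrier is counted from the complex of the two partners. Likewise, the bond orders are of Wiberg's kind, in the IAO basis and the charges are IAO charges.

The atoms to look at along the path are the two pairs that must end up bonded, C3 with C1 and O7 with C8. 3% into the stretch of the path in which the bonds change, the electronic energy at B3LYP-D3(BJ)/def2-SVP in the gas phase stands at 14.9 kcal/mol above the complex of the two partners; C3-C1 is 2.66 Å long (bond order 0.06), O7-C8 is 2.54 Å long (0.06).

Where does the transition state lie? The transition state comes at 37% of the stretch of the path in which the bonds change. How does that position read against the changes in the bonds? Judged by how far the bond changes have come, the transition state is early.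

How high is it? The calculation finds a barrier in electronic energy above the complex of the two partners at B3LYP-D3(BJ)/def2-SVP in the gas phase that comes to 23.5 kcal/mol. Beside it stands a barrier in electronic energy above the complex of the two partners at ωB97M-V/def2-TZVP//B3LYP-D3(BJ)/def2-SVP in the gas phase that comes to 31.2 kcal/mol. For the profile as a whole, the path has a single stage.

And how do the pairs C3 with C1 and O7 with C8 stand toward the close of the stretch? 97% into the stretch of the path in which the bonds change, the electronic energy at B3LYP-D3(BJ)/def2-SVP in the gas phase stands at 30.7 kcal/mol below the complex of the two partners; C3-C1 is 1.67 Å long (bond order 0.91), O7-C8 is 1.42 Å long (1.01). At 97% of that stretch the path is not yet at its end: the energy there lies 23.7 kcal/mol above the minimum at the product end of the path. The calculation gives a reaction energy of -54.4 kcal/mol in electronic energy between the minima at the two ends of the path at B3LYP-D3(BJ)/def2-SVP in the gas phase. Oxidised sulfur needs a larger basis than def2-SVP. This step's reaction energy is better taken from ωB97M-V/def2-TZVP, which on the same geometries gives -47.0 kcal/mol.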